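How far apart do two kinds of calculation place the barrier of the step `[H]/N=[C:8](/N)[O:6]/[N:9]=C(/C)N>>[H]/N=[C:8](N)\[N+:9](=C(/C)N)[O-:6]`, where does this step stand in its class, and what allowance does a next step of that class need? What changes in this step is this: a carbon-nitrogen bond forms and a carbon-oxygen bond breaks; the class of this step holds steps that start from one molecule, taken from two public data sets and computed anew, that share one pattern of such changes with it. For the class it counts which bonds change and which of them share an atom, nothing else in the molecule; no member has more than 10 non-hydrogen atoms. In the reactant, C8 bears three groups: an imino group through its double bond, an amino group through a single bond, and O6. O6 links C8 to N9, and N9 is joined by a double bond to a second carbon that carries a methyl group and an amino group. The reactant is an open chain of eight non-hydrogen atoms, and C8 and N9 stand one atom apart across O6. Both bonds that change lie at C8: C8-N9 forms and C8-O6 breaks. The carbon C8, with its imino and amino groups, exchanges O6 for N9 as its point of attachment. In the product, `[H]/N=[C:8](N)\[N+:9](=C(/C)N)[O-:6]`, the new bond is C8-N9. N9 now bears C8, O6 and the double-bonded carbon and carries a formal positive charge, and O6, bonded to N9 alone, carries a formal negative charge. Gas phase, electronic energies, barriers from the minimum at the reactant end of the path; the geometries come from B3LYP-D3(BJ)/def2-SVP. +0.3 kcal/mol: by so much this step's barrier moves from B3LYP-D3(BJ)/def2-SVP, 56.3 kcal/mol, to ωB97M-V/def2-TZVP, 56.6 kcal/mol. For that change the class's median is -0.6 kcal/mol over 120 steps computed alike; eight of ten lie between -2.1 kcal/mol and +3.6 kcal/mol; this step lies inside that span. Here the allowance outweighs the class's median move, -0.6 kcal/mol; the barrier at ωB97M-V/def2-TZVP of a next step computed alike is estimated by its barrier at B3LYP-D3(BJ)/def2-SVP with the class's median added, give or take 4.2 kcal/mol: in the class itself that held for eight of ten or more of the steps. For this step the sum of 56.3 kcal/mol and the median is 55.7 kcal/mol; the barrier at ωB97M-V/def2-TZVP is 56.6 kcal/mol, 0.9 kcal/mol away, within the allowance; without the median the distance is 0.3 kcal/mol; on this step the median added makes the miss larger, not smaller. This step belongs to the 120 steps counted.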